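As drawn, `CO[c:5]1[cH:9][cH:2]o[cH:8]1.COC(OC)[CH:3]=[O:6]>>COC(OC)[C@H:3]1[C@H:8]2O[C@H:2]([CH:9]=[C:5]2OC)[O:6]1` joins a five-membered ring bearing a methoxy group on C5 to a carbonyl carbon, C3, bearing a dimethoxymethyl group. C8 and C9 stand beside C5, and C8 and C2 flank the ring oxygen. Two bonds form, C8-C3 and C2-O6. C3-O6 drops to a single bond, C8-C5 and C9-C2 drop to single bonds as well, and C5-C9 rises to a double bond. As drawn, from left to right, this step is a hetero-Diels-Alder reaction of a diene with a heterodienophile. At the transition state the reacting atoms form a ring of six atoms, and the arrangement is exo, with dimethoxymethyl as the reference group.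

How high is the barrier at this saddle point, in which kind of energy, and counted from where? Unless something else is named, barriers are counted from the separated molecules and given in electronic energy, in the gas phase, at ωB97M-V/def2-TZVP//B3LYP-D3(BJ)/def2-SVP. The calculation finds a barrier that comes to 15.2 kcal/mol above the separated molecules, in electronic energy at ωB97M-V/def2-TZVP//B3LYP-D3(BJ)/def2-SVP in the gas phase. Vibrations enter next, and the saddle point stands at a barrier that comes to 17.4 kcal/mol above the separated molecules, in electronic energy with zero-point energy at ωB97M-V/def2-TZVP//B3LYP-D3(BJ)/def2-SVP in the gas phase. Thermal terms lead to a barrier that comes to 16.5 kcal/mol above the separated molecules, in enthalpy at ωB97M-V/def2-TZVP//B3LYP-D3(BJ)/def2-SVP in the gas phase. The step to free energy brings a barrier that comes to 31.3 kcal/mol above the separated molecules, in free energy (harmonic, 1 atm) at ωB97M-V/def2-TZVP//B3LYP-D3(BJ)/def2-SVP in the gas phase.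

The treatment of low modes after Grimme places the entropy of each vibration between that of a harmonic oscillator and that of a free rotor, the closer to the rotor the softer the vibration, and leaves zero-point energy and enthalpy harmonic. With that treatment the step has a barrier that comes to 31.8 kcal/mol above the separated molecules, in free energy (low modes after Grimme, 1 atm) at ωB97M-V/def2-TZVP//B3LYP-D3(BJ)/def2-SVP in the gas phase. The standard state comes last, and its change gives a barrier that comes to 29.4 kcal/mol above the separated molecules, in free energy (harmonic, 1 M) at ωB97M-V/def2-TZVP//B3LYP-D3(BJ)/def2-SVP in the gas phase. Under the low-mode treatment, the same change gives a barrier that comes to 29.9 kcal/mol above the separated molecules, in free energy (low modes after Grimme, 1 M) at ωB97M-V/def2-TZVP//B3LYP-D3(BJ)/def2-SVP in the gas phase.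

From where is the barrier counted? The two partners also form a complex, the minimum at the reactant end of the path. Taken from there, the saddle point lies at a barrier that comes to 20.3 kcal/mol above the complex of the two partners, in electronic energy at ωB97M-V/def2-TZVP//B3LYP-D3(BJ)/def2-SVP in the gas phase. The low-mode treatment from the same zero gives a barrier that comes to 23.3 kcal/mol above the complex of the two partners, in free energy (low modes after Grimme, 1 atm) at ωB97M-V/def2-TZVP//B3LYP-D3(BJ)/def2-SVP in the gas phase. Counted from the complex of the two partners the barrier in electronic energy at B3LYP-D3(BJ)/def2-SVP in the gas phase is 7.1 kcal/mol higher than counted from the separated molecules. The depth of the complex is no sharp number here: in a double-zeta basis close partners borrow each other's basis functions, and that lowers both the complex and the transition state by a few kcal/mol against the separated molecules.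

Where does the step lead? The path ends with a reaction energy that comes to 5.8 kcal/mol between the minima at the two ends of the path, in electronic energy at B3LYP-D3(BJ)/def2-SVP in the gas phase. The step shows a reaction energy that comes to -0.4 kcal/mol between the minima at the two ends of the path, in electronic energy at ωB97M-V/def2-TZVP//B3LYP-D3(BJ)/def2-SVP in the gas phase.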